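`C[C@@H:4]1[CH:8]=[C:7](c2ccco2)[CH2:1][C:6]1=[O:9]`

The forecaster's first thought went to C6, the carbonyl carbon of the drawn step `C[C@@H:4]1[CH:8]=[C:7](c2ccco2)[CH2:1][C:6]1=[O:9]>>C/[CH:4]=[CH:8]/[C:7](c1ccco1)=[CH2:1].[C-:6]#[O+:9]`. The step drawn here, read from left to right, is a cheletropic loss of carbon monoxide from a cyclic ketone to a diene. As drawn, the ring has five atoms: C1, C4, C6, C7 and C8. C6 bears O9 and is bonded to C1 and C4. C1 is a bare methylene, C4 carries a methyl group, and C7 carries the furan ring, with a double bond joining C7 to C8. Reading across to the other side of the arrow, C4-C6 and C1-C6 both break, and C6 departs with O9 as carbon monoxide. C4-C8 rises to a double bond, C7-C1 rises to a double bond, C6-O9 rises to a triple bond, and C8-C7 drops to a single bond. What remains is the open diene `C=C(/C=C/C)c1ccco1`.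

The forecaster reasoned that both bonds to C6 would break in one concerted but unsymmetrical motion. The forecaster argued that stretching two strong sigma bonds at once should be the main cost of the step. It also reasoned that the furyl and methyl groups, as electron donors, should lower that cost somewhat relative to an unsubstituted ring. The two ends of the breaking unit were expected to differ. The forecaster thought that C4, with its methyl group, should tolerate partial radical or cationic character better than the bare methylene C1. It reasoned that a radical-like centre at C4 would also be allylic to the double bond between C7 and C8, and conjugated further with the furyl group. C4-C6 was therefore expected to be clearly the longer of the two breaking bonds at the saddle point. The forecaster judged that the saddle point should be central.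

The energy of the climb is the natural place to begin. Unless something else is named, an energy here is a free energy (harmonic, 1 atm) at PBE0-D3(BJ)/def2-SVP on geometries from B3LYP-D3(BJ)/def2-SVP in the gas phase, and a barrier is counted from the reactant at its lowest located minimum. The calculation gives the step a barrier in free energy (harmonic, 1 atm) above the reactant at its lowest located minimum at PBE0-D3(BJ)/def2-SVP//B3LYP-D3(BJ)/def2-SVP in the gas phase that comes to 55.3 kcal/mol. The blind forecast of 42.0 kcal/mol for the barrier in free energy (harmonic, 1 atm) above the reactant at its lowest located minimum at PBE0-D3(BJ)/def2-SVP//B3LYP-D3(BJ)/def2-SVP in the gas phase was 13.3 kcal/mol too low. For the step as a whole, the computed balance is a reaction energy of 27.0 kcal/mol in free energy (harmonic, 1 atm) between the separate, relaxed molecules of the two sides at PBE0-D3(BJ)/def2-SVP//B3LYP-D3(BJ)/def2-SVP in the gas phase.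

Geometry comes next, starting with the two ring bonds to C6. The optimised structures have C4-C6 measuring 1.54 Å at the reactant end of the path and C1-C6 measuring 1.53 Å. The saddle point then shows C4-C6 measuring 2.28 Å at the transition state; the forecast of 2.25 Å for C4-C6 was 0.03 Å too short, which counts as a hit. On the methylene side of C6, the optimised geometry has C1-C6 measuring 1.98 Å; the forecast of 2.05 Å for C1-C6 was 0.07 Å too long, which counts as a hit.

Lengths give one view of the bonds, and electron counts give another. By bond order is meant the Wiberg bond order in the IAO basis, by charge the IAO charge, at B3LYP-D3(BJ)/def2-SVP. The bond order of C4-C6 at the transition state, 0.32, is smaller than that of C1-C6, 0.49. Around the remaining ring atoms, the calculated structure has a C4-C8 bond order of 1.47 at the transition state, a C7-C1 bond order of 1.31 and a C8-C7 bond order of 1.34. The departing carbonyl unit carries a C6-O9 bond order of 2.23. At C6, the calculation has 0.39 e on C6 at the reactant end of the path, then 0.19 e on C6 at the transition state.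

The last question concerns how far each breaking bond has come. C4-C6 stands at 67% of its change in bond order, and C1-C6 stands at 50% of its change in bond order. On average the two breaking bonds stand at 58% of their change in bond order. The pair shows a synchronicity of 0.85 at the transition state. Along the path the bonds change in one stage. Turning to the character of the saddle point, the blind forecast that the transition state would be central holds: the saddle point is central. On the same geometries the more reliable ωB97M-V/def2-TZVP gives this step a reaction energy of +11.8 kcal/mol in free energy.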